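`C[S:9]C.C[N+:6](C)(C)[CH3:3]`

I have to make S9-C3 and break C3-N6 in `C[S:9]C.C[N+:6](C)(C)[CH3:3]>>C[S+:9](C)[CH3:3].C[N:6](C)C`. As drawn, from left to right, this step is a bimolecular transfer of an alkyl group from an onium salt to a sulfide. I start with the left side. S9 is a neutral sulfur with two methyl groups on it. N6 is a nitrogen with four methyl groups on it, and it carries the formal positive charge. C3 is the carbon of one of those four methyl groups. It has a bond to N6 and none to S9.

Now the right side. S9 has three methyl groups and carries the formal positive charge. N6 is neutral and has three methyl groups. C3 has a bond to S9 and none to N6. So one methyl group passes from nitrogen to sulfur, and the formal positive charge goes the same way.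

I check the balance of charge. The left side carries one positive charge in all. The right side carries one positive charge as well. The two methyl groups already on S9 stay in place, and so do the other three on N6. I count two bonds that change, one forming and one breaking, and C3 is the atom they share. I commit to that.

Numbers come next, and I fix my terms. Unless something else is named, an energy here is an electronic energy at B3LYP-D3(BJ)/ma-def2-SVP (with p functions on hydrogen) in a conductor-like polarizable continuum model of acetonitrile and a barrier is counted from the complex of the two partners; the geometries were optimised in that medium too. By bond order is meant the Wiberg bond order in the IAO basis. Along the path the bonds change in one stage.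

I follow the path from the reactant end. I put my eye on C3 and the two bonds that change there, S9-C3 and C3-N6. 50% into the stretch of the path in which the bonds change, the electronic energy at B3LYP-D3(BJ)/ma-def2-SVP (with p functions on hydrogen) in a conductor-like polarizable continuum model of acetonitrile stands at 32.1 kcal/mol above the complex of the two partners; S9-C3 is 2.32 Å long (bond order 0.44), C3-N6 is 2.05 Å long (0.45).

Where does the transition state lie? The transition state comes at 58% of the stretch of the path in which the bonds change. How far have the bond changes come there? Judged by how far the bond changes have come at the transition state, 60% on average (under 40% early, over 60% late), the transition state is central; the per cent of the stretch says where it lies on the way, which is another measure.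

How high does that point stand? The calculation gives a barrier that comes to 33.0 kcal/mol above the complex of the two partners, in electronic energy at B3LYP-D3(BJ)/ma-def2-SVP (with p functions on hydrogen) in a conductor-like polarizable continuum model of acetonitrile. Beside it stands a barrier that comes to 36.7 kcal/mol above the complex of the two partners, in electronic energy at ωB97M-V/def2-TZVP//B3LYP-D3(BJ)/ma-def2-SVP (with p functions on hydrogen) in a conductor-like polarizable continuum model of acetonitrile.

I return to S9-C3 and C3-N6. 75% into the stretch of the path in which the bonds change, the electronic energy at B3LYP-D3(BJ)/ma-def2-SVP (with p functions on hydrogen) in a conductor-like polarizable continuum model of acetonitrile stands at 30.4 kcal/mol above the complex of the two partners; S9-C3 is 2.08 Å long (bond order 0.75), C3-N6 is 2.31 Å long (0.18). From the point at 75% of that stretch the energy has 10.1 kcal/mol yet to fall to the minimum at the product end of the path. The path has a reaction energy that comes to 20.3 kcal/mol between the minima at the two ends of the path, in electronic energy at B3LYP-D3(BJ)/ma-def2-SVP (with p functions on hydrogen) in a conductor-like polarizable continuum model of acetonitrile.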